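The forecaster pictured an acyl group changing places within one molecule. In the reactant `N/[N:9]=[C:3](\N)[O:4][C:5](=O)O` the carboxyl carbon C5 hangs on the oxygen O4. In the product `N[N:9]([C:5](=O)O)[C:3](N)=[O:4]` it hangs on the nitrogen N9. Only one atom, C3, lies between O4 and N9.

Which bonds have to change? C5-N9 forms and C5-O4 breaks. In the drawn structures C3-O4 rises to a double bond and C3-N9 drops to a single bond. The reacting atoms N9, C3, O4 and C5 make up a ring of four atoms at the transition state.

What would such a ring cost? The forecaster reasoned that the lone pair on N9 would have to reach C5 at a badly bent angle, and it thought that this would make the transfer costly. The forecaster held that the amino group on N9 should make this nitrogen a better nucleophile. It thought that the amino group on C3 would support the carbonyl growing at O4. The forecaster judged that the hydroxyl group on C5 would blunt the electrophile a little. The forecaster assumed that the product would be the more stable end, since a urea carbonyl should be better off than the starting frame. Weighing the four-membered array against these helps, the forecaster expected a barrier that could still be crossed but would be costly.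

How would the transition state look? The forecaster expected the new bond from C5 to N9 to be partly made. It thought that the old bond from C5 to O4 would be stretched yet still present. The forecaster reasoned that breaking would lag the attack on the carbonyl, so the breaking bond should be the shorter of the two. As to position, the forecaster argued that the release of energy and the need to build the small ring would pull in opposite directions, so the saddle point should sit midway.

Now the geometry from the calculation. The reactant end of the path has C5-O4 measuring 1.35 Å at the reactant end of the path, and the other end has C5-N9 measuring 1.39 Å at the product end of the path. The saddle point between them shows lengths of 1.84 Å for C5-N9 and 1.64 Å for C5-O4 at the transition state.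

How far have the bonds come by then? A word on the measures is needed here: the charges are IAO charges and the bond orders are of Wiberg's kind, in the IAO basis, at B3LYP-D3(BJ)/def2-SVP. The calculation gives a bond order of 0.44 for C5-N9 at the transition state and a bond order of 0.57 for C5-O4. Within the frame it gives a bond order of 1.20 for C3-O4 and a bond order of 1.42 for C3-N9. In terms of progress, C5-N9 has covered 40% of the way to its product bond order, and C5-O4 has covered 43% of the way to its product bond order. On the sequence of the two, at the transition state, C5-O4 and C5-N9 are about equally far along. The calculation also gives a synchronicity of 0.97 at the transition state.

Does charge build up on the migrating carbon? The calculation finds C5 with a charge of 0.67 e at the reactant end of the path and C5 with a charge of 0.63 e at the transition state. For the oxygen that is left it finds O4 with a charge of -0.33 e at the reactant end of the path and O4 with a charge of -0.41 e at the transition state.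

How high is the climb? As a convention, energies are given in electronic energy at ωB97M-V/def2-TZVP//B3LYP-D3(BJ)/def2-SVP in the gas phase, unless something else is named, and a barrier is counted from the minimum at the reactant end of the path. The calculation gives a barrier of 20.1 kcal/mol in electronic energy above the minimum at the reactant end of the path at ωB97M-V/def2-TZVP//B3LYP-D3(BJ)/def2-SVP in the gas phase. For the whole step it gives a reaction energy of -23.7 kcal/mol in electronic energy between the minima at the two ends of the path at ωB97M-V/def2-TZVP//B3LYP-D3(BJ)/def2-SVP in the gas phase.

The verdicts come item by item. On the height: the blind forecast of 33.0 kcal/mol for the barrier in electronic energy above the minimum at the reactant end of the path at ωB97M-V/def2-TZVP//B3LYP-D3(BJ)/def2-SVP in the gas phase came out 12.9 kcal/mol too high. On the bond being made: the blind forecast of 1.95 Å for C5-N9 at the transition state came out 0.11 Å too long, which counts as a hit. On the bond being given up: the forecast of 1.85 Å for C5-O4 came out 0.21 Å too long. On the place of the saddle point along the path: the blind forecast that the transition state would be central holds: the transition state is central.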